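In `C[C:9](=[CH2:8])[CH2:4][S@@:3](C)=[O:5]>>C[C:9]([CH2:8][O:5][S:3]C)=[CH2:4]` the bond to be made is C8-O5 and the bond to be broken is C4-S3. As drawn, from left to right, this step is a [2,3]-sigmatropic rearrangement of an allylic sulfoxide or selenoxide (the Mislow-Evans type). The reactant is a single neutral molecule with an open chain and no ring. Its sulfur atom S3 bears three groups as drawn: a methyl group, the oxygen O5 through a double bond, and the methylene carbon C4. The drawing gives S3 a defined configuration. C4 carries two hydrogens and is joined to C9, the inner carbon of the allyl unit. C9 carries a methyl group and a double bond to C8, a terminal methylene end with two hydrogens of its own. O5 is bonded to S3 alone, and among the heavy atoms C8 is bonded to C9 alone, so O5 and C8 are the two ends of the reacting chain. That chain runs O5, S3, C4, C9, C8. The new bond C8-O5 joins its ends, and C4-S3 breaks in the same step. Three other bonds change their order. C9-C4 rises to a double bond. C8-C9 drops to a single bond. S3-O5 drops to a single bond. At the transition state the reacting atoms form a ring of five atoms. The methyl groups on S3 and on C9 stand outside this set of atoms. The product holds a new carbon-oxygen bond, with O5 now on C8, and a new terminal methylene end at C4; S3 now bears O5 and its methyl group, and the drawing gives it no configuration. In this class one molecule passes through the saddle point; level, geometries and harmonic frequencies: B3LYP-D3(BJ)/def2-SVP, gas phase; both barriers count from the reactant at its lowest located minimum. Zero-point energy is what a molecule's vibrations keep at absolute zero; a barrier takes in its change from starting point to saddle point. 15.2 kcal/mol in electronic energy, 14.2 kcal/mol with zero-point energy: a correction of -1.0 kcal/mol. 114 reactions counted for the class: a median correction of -0.7 kcal/mol, four in five between -1.0 kcal/mol and -0.5 kcal/mol. Among these reactions a correction of -0.7 kcal/mol brought the electronic barrier to the one with zero-point energy, within a margin of 0.3 kcal/mol, in at least four cases in five. Here: 15.2 kcal/mol less 0.7 kcal/mol leaves 14.5 kcal/mol, against 14.2 kcal/mol computed: 0.3 kcal/mol apart, inside the margin. This step's electronic barrier is better taken from ωB97M-V/def2-TZVP, which on the same geometries gives 28.7 kcal/mol.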